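`C[C:4]1=[CH:1][CH2:7][S:10](=O)(=O)[CH2:8][CH:5]=[C:3]1C(F)F>>C/[C:4]([CH:1]=[CH2:7])=[C:3](\C(F)F)[CH:5]=[CH2:8].O=[S:10]=O`

`C[C:4]1=[CH:1][CH2:7][S:10](=O)(=O)[CH2:8][CH:5]=[C:3]1c1ccco1>>C/[C:4]([CH:1]=[CH2:7])=[C:3](\c1ccco1)[CH:5]=[CH2:8].O=[S:10]=O`

The two reactions drawn here belong to one class: read from left to right, each is a cheletropic loss of sulfur dioxide from a 2,7-dihydrothiepine 1,1-dioxide to a hexa-1,3,5-triene whose middle double bond is cis along the chain.

The single change between the two structures is the group on C3: the difluoromethyl member carries a carbon with two fluorines and one hydrogen there, and the 2-furyl member carries a furan ring, joined through the ring carbon next to its oxygen. The rest of the drawing is shared. Each reactant is a seven-membered ring made up of C4, C1, C7, S10, C8, C5 and C3. S10 holds two oxygens and is flanked by the methylene carbons C7 and C8. C1-C4 and C3-C5 are drawn as double bonds, C4-C3 as a single bond, and C4 carries a methyl group.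

In both members, C7-S10 and C8-S10 break, and S10 departs with its two oxygens. No bond forms between atoms that were unbonded in the reactant. C7-C1, C4-C3 and C5-C8 each rise to a double bond. C1-C4 and C3-C5 each drop to a single bond.

The varied group stands on C3, an atom that neither gains nor loses a neighbour but belongs to C4-C3 and C3-C5. C3 has no bond to sulfur: C5 stands between C3 and C8, and C8 is the carbon bonded to S10. The products are sulfur dioxide and an open chain running C7, C1, C4, C3, C5, C8, with three double bonds, the methyl group on C4 and the varied group on C3.

Which barrier is the lower is said only for gaps over 1.0 kcal/mol; for either member a barrier is the height above the reactant at its lowest located minimum; the numbers compared are electronic energies at B3LYP-D3(BJ)/def2-SVP; each structure is the one optimised in the gas phase, and the solvent model is laid on it by a single point.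

The barriers in the gas phase are 23.5 kcal/mol for the difluoromethyl member and 21.7 kcal/mol for the 2-furyl member: the two lie 1.8 kcal/mol apart, and the 2-furyl member has the lower barrier.

For the difluoromethyl member the barrier in a conductor-like polarizable continuum model of toluene is 24.2 kcal/mol, for the 2-furyl member it is 22.3 kcal/mol: the two lie 1.9 kcal/mol apart, and the 2-furyl member has the lower barrier.

Between the gas phase and the conductor-like model of toluene the two barriers move by +0.7 kcal/mol (the difluoromethyl member) and +0.6 kcal/mol (the 2-furyl member); taken as the 2-furyl member's barrier less the difluoromethyl member's, the gap is -1.8 kcal/mol in the gas phase and -1.9 kcal/mol in the conductor-like model of toluene, a move of 0.1 kcal/mol.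

Across 128 counted pairs of 92 reactions in this class, a gap moves by 0.1 kcal/mol in the median where a barrier moves by 0.7 kcal/mol (sizes alone), and by 0.3 kcal/mol or less in eight pairs of ten; among the 67 pairs with a called gap in the gas phase the order is the same in the conductor-like model of toluene for 61, the other way round for none and too close to call for 6; this pair is one of those counted.

Should a further pair of this class come up, the gap in the gas phase stands for the gap in the conductor-like model of toluene, give or take 0.3 kcal/mol in eight cases of ten; a single barrier is another matter: its median move, 0.7 kcal/mol, is at least twice the gap's, 0.1 kcal/mol; how true the continuum model is lies outside these numbers.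

Worked on this pair: a move of 0.1 kcal/mol, within the 0.3 kcal/mol that eight of ten keep; the 2-furyl member has the lower barrier in the gas phase and in the conductor-like model of toluene alike: the order holds.

How often such an estimate holds was counted on some computed cases of the class; for further cases it may hold less often.

B3LYP-D3(BJ)/def2-SVP puts the gas-phase barriers too low: on the same geometries ωB97M-V/def2-TZVP gives 40.3 kcal/mol for the difluoromethyl member and 39.5 kcal/mol for the 2-furyl member. By those values the two barriers are too close to rank. In toluene, by the same solvent shifts as above, they become 41.0 kcal/mol for the difluoromethyl member and 40.1 kcal/mol for the 2-furyl member, so there the two barriers are too close to rank.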